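The bonds to be broken in `C[C:9]1=[C:5](Br)[C@@H:11]2[C:6](=O)[O:10][C@H:4]1[C:1](C(F)(F)F)=[CH:3]2>>O=[C:6]=[O:10].C[c:9]1[cH:4][c:1](C(F)(F)F)[cH:3][cH:11][c:5]1Br` are C11-C6 and C4-O10, and no bond forms between atoms that were apart in the reactant.

The step drawn here, read from left to right, is a retro-Diels-Alder loss of carbon dioxide from the bicyclic adduct of a 2-pyrone and an alkyne.

What does the reactant look like? In `C[C:9]1=[C:5](Br)[C@H:11]2[CH:3]=[C:1](C(F)(F)F)[C@@H:4]1[O:10][C:6]2=O`, C11 and C4 are the two bridgeheads of a bicycle, and each bears one hydrogen. Three bridges of two atoms join them: C5 and C9, linked by a double bond; C3 and C1, also linked by a double bond; and C6 and O10, the lactone link. Any two of these bridges close a six-membered ring.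

What sits at the reacting atoms? C5, the neighbour of C11, carries bromine, and C9, the neighbour of C4, carries a methyl group. C1, also bonded to C4, carries the trifluoromethyl group, and C3, also bonded to C11, carries a hydrogen. C6 bears the carbonyl oxygen beside O10.

What is new in the products? The lactone link departs as `O=[C:6]=[O:10]`, and O10-C6 rises to a double bond, giving C6 a double bond to each of its two oxygens. The six carbons left behind make up the benzene ring of `C[c:9]1[cH:4][c:1](C(F)(F)F)[cH:3][cH:11][c:5]1Br`. In that ring C11 stands between C5 and C3, and C4 between C9 and C1, each with a hydrogen as its one substituent.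

Barriers from the reactant at its lowest located minimum, in electronic energy, in the gas phase, on geometries optimised at B3LYP-D3(BJ)/def2-SVP. This step's barrier is 16.6 kcal/mol at B3LYP-D3(BJ)/def2-SVP and 14.6 kcal/mol at B3LYP-D3(BJ)/def2-TZVP: it moves by -2.0 kcal/mol. The 357 steps of its class computed alike show -1.6 kcal/mol in the median for that change, eight of ten between -2.0 kcal/mol and -1.3 kcal/mol: this step lies at the lower edge of that span. For a next step of this class computed alike, add the class's median to its barrier at B3LYP-D3(BJ)/def2-SVP and allow 0.4 kcal/mol either way for the barrier at B3LYP-D3(BJ)/def2-TZVP: eight of ten or more of the counted steps lay inside. Taken as it is, this step's barrier at B3LYP-D3(BJ)/def2-SVP misses the one at B3LYP-D3(BJ)/def2-TZVP by 2.0 kcal/mol; the class's median added gives a sum of 15.0 kcal/mol, 0.4 kcal/mol away: within the allowance. This step belongs to the 357 steps counted.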